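Two groups flank the triple bond of the alkyne in `[N-:3]=[N+:2]=[O:4].COC(=O)[C:6]#[C:9]C(F)(F)F>>COC(=O)[c:6]1[n:3][n:2][o:4][c:9]1C(F)(F)F`: an ester group, attached through its carbonyl carbon to C6, and a trifluoromethyl group on C9. As drawn, from left to right, this step is a 1,3-dipolar cycloaddition of nitrous oxide to an alkyne. The three-atom partner `[N-:3]=[N+:2]=[O:4]` is a chain of N3, N2 and O4, with a formal negative charge on the terminal N3, a formal positive charge on the central N2, and no formal charge on the terminal O4. Neither terminal atom bears a substituent. In the alkyne `COC(=O)[C:6]#[C:9]C(F)(F)F`, neither C6 nor C9 bears a hydrogen, and each is bonded to its partner carbon and to one carbon of its group. The product side holds one molecule, `COC(=O)[c:6]1[n:3][n:2][o:4][c:9]1C(F)(F)F`, with a five-membered ring of O4, N2, N3, C6 and C9 and no formal charges. Two bonds form: O4-C9 joins the oxygen end of the chain to the carbon bearing the trifluoromethyl group, and N3-C6 joins the nitrogen end to the carbon bearing the ester group. No bond breaks. C9-C6, a triple bond in the alkyne, is a ring bond in the product. C6 and C9 each have two neighbours in the alkyne and three in the product, while O4 and N3 each have one neighbour in the chain and two in the ring. One set of geometries, optimised at B3LYP-D3(BJ)/def2-SVP, serves both levels; the energies are electronic, in the gas phase; each reaction energy is taken between the separate, relaxed molecules of the two sides. This step's reaction energy is -43.4 kcal/mol at M06-2X/def2-TZVP and -46.6 kcal/mol at ωB97M-V/def2-TZVP; the shift is -3.2 kcal/mol. For this class (56 counted steps), the median shift is -3.4 kcal/mol and eight of ten fall between -3.9 kcal/mol and -3.1 kcal/mol; this step is among those counted and lies inside that span. For a further step of this class, its reaction energy at M06-2X/def2-TZVP less 3.4 kcal/mol stands for the one at ωB97M-V/def2-TZVP, with a margin of 0.5 kcal/mol, that span's farthest reach from its median; what the margin covers is the shift's spread among the counted steps, not the error of either level. Worked on this step, -43.4 kcal/mol less 3.4 kcal/mol makes -46.8 kcal/mol, where ωB97M-V/def2-TZVP gives -46.6 kcal/mol, a gap of 0.2 kcal/mol, inside the margin.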